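`C[C:1](C)=[S+:3][O-:6].C[C:9]#[C:7]c1ccc(Cl)cc1`

Five atoms make up the ring in which the bonds of this step change: C1, S3, O6, C9 and C7. Three of them come from one partner and two from the other. The reaction as drawn is `C[C:1](C)=[S+:3][O-:6].C[C:9]#[C:7]c1ccc(Cl)cc1>>C[C:1]1(C)[S:3][O:6][C:9](C)=[C:7]1c1ccc(Cl)cc1`. As drawn, from left to right, this step is a 1,3-dipolar cycloaddition of a sulfine (a thiocarbonyl oxide) to an alkyne. In `C[C:1](C)=[S+:3][O-:6]`, C1 carries two methyl groups and a double bond to S3; S3 bears the formal positive charge, and O6, bonded to S3, bears the formal negative charge. The chain of C1, S3 and O6 thus offers two ends, C1 and O6. In `C[C:9]#[C:7]c1ccc(Cl)cc1`, C7 and C9 are joined by a triple bond; C7 carries the chlorophenyl ring and C9 a methyl group. The labels show which end meets which: C1 is drawn bonded to C7, and O6 to C9. Two bonds form, C1-C7 and O6-C9, and each joins an atom of one partner to an atom of the other. C1-S3 drops to a single bond. C7-C9 is drawn triple on the left of the arrow and double on the right. S3 stays bonded to both C1 and O6, and C7 stays bonded to C9, so the ring closes by the two new bonds alone. The ring of the product has five members, and neither S3 nor O6 carries a formal charge in it.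

For the energies below, barriers are counted from the complex of the two partners; unless something else is named they are given in electronic energy, in the gas phase, at B3LYP-D3(BJ)/def2-SVP. For the bonds, bond orders are Wiberg bond orders in the IAO basis and charges are IAO charges. Where along the path does the transition state lie? The transition state lies at 38% of the stretch of the path in which the bonds change. Judged by how far the bond changes have come, the transition state is early. The atoms to watch there are C1 and C7 on one side and O6 and C9 on the other: at 38% of the stretch of the path in which the bonds change the electronic energy at B3LYP-D3(BJ)/def2-SVP in the gas phase is 23.9 kcal/mol above the complex of the two partners, with C1-C7 at 2.39 Å (bond order 0.27), O6-C9 at 1.98 Å (0.37). How high is that climb? The calculation gives a barrier in electronic energy above the complex of the two partners at B3LYP-D3(BJ)/def2-SVP in the gas phase that comes to 23.9 kcal/mol, set beside a barrier in electronic energy above the complex of the two partners at ωB97M-V/def2-TZVP//B3LYP-D3(BJ)/def2-SVP in the gas phase that comes to 31.3 kcal/mol. The path has a single stage. Then the atoms C1, C7, O6 and C9 are the ones to read again: at 98% of the stretch of the path in which the bonds change the electronic energy at B3LYP-D3(BJ)/def2-SVP in the gas phase is 25.1 kcal/mol below the complex of the two partners, with C1-C7 at 1.64 Å (bond order 0.91), O6-C9 at 1.39 Å (1.01). The point at 98% of that stretch is not the path's end: its energy stands 19.4 kcal/mol above the minimum at the product end of the path. Over the whole step, the calculation finds a reaction energy of -44.5 kcal/mol in electronic energy between the minima at the two ends of the path at B3LYP-D3(BJ)/def2-SVP in the gas phase. Oxidised sulfur needs a larger basis than def2-SVP. On the same geometries the more reliable ωB97M-V/def2-TZVP gives this step a reaction energy of -38.5 kcal/mol.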